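`C=C/[CH:8]=[N+:3](/C)[O-:7].CS(=O)(=O)[C:6]#[N:9]`

How far along its path does the saddle point of this step lie, and does the step go with the others of its class?

The ring of atoms in which the bonds change holds five atoms at the saddle point, C8, N3, O7, C6 and N9, and each of them carries its label in the reaction as drawn: `C=C/[CH:8]=[N+:3](/C)[O-:7].CS(=O)(=O)[C:6]#[N:9]>>C=C[C@H:8]1[N:3](C)[O:7][C:6](S(C)(=O)=O)=[N:9]1`. The step drawn here, read from left to right, is a 1,3-dipolar cycloaddition of a nitrone to a nitrile.

Let us read the two molecules one at a time. The nitrone is `C=C/[CH:8]=[N+:3](/C)[O-:7]`. Three of the reacting atoms belong to it: C8, N3 and O7. C8 is joined to N3 by a double bond. N3 carries a formal positive charge, and O7, bonded to N3 alone, carries a formal negative charge. The nitrile is `CS(=O)(=O)[C:6]#[N:9]`. The other two reacting atoms belong to this molecule: C6 and N9, joined by a triple bond, with N9 at the end of the chain.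

Now look at what each reacting atom bears. C8 bears a hydrogen and a vinyl group, and the double bond of that vinyl group stands right next to C8 and is drawn unchanged on both sides of the arrow. N3 bears a methyl group. C6 bears a methylsulfonyl group, attached through its sulfur atom, and that sulfur also holds two oxygens and a methyl group. O7 and N9 bear no group at all.

Next, match the ends of the two molecules. N9 meets C8, and O7 meets C6. Two bonds form: C8-N9 and O7-C6. Nothing is drawn as breaking. C8-N3 drops to a single bond, and N9-C6 drops to a double bond. The product is `C=C[C@H:8]1[N:3](C)[O:7][C:6](S(C)(=O)=O)=[N:9]1`. In it, O7 links N3 to C6, and N9 links C6 to C8, which closes the ring. The formal charges of the nitrone are gone from the drawing. C8 now has four different neighbours, a hydrogen, the vinyl group, N3 and N9, and it is drawn as a stereocentre. C6 still carries the methylsulfonyl group.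

So your question comes down to this: how much of C8-N9 and of O7-C6 has been made when the path reaches its saddle point?

A bond's progress is the share made of its change in Wiberg bond order from end to end of the path; the energies, electronic, in the gas phase, at B3LYP-D3(BJ)/def2-SVP, count from the complex of the two partners. 17.6 kcal/mol up to the saddle point, -9.3 kcal/mol from end to end of the path. At the saddle point C8-N9 measures 2.18 Å (bond order 0.32) and O7-C6 measures 1.70 Å (bond order 0.56). On the mean the two forming bonds have come 42% of their way at the saddle point; the 57 steps of its class computed alike show a median of 40%, eight of ten between 36% and 42%: this step lies at the upper edge of that span, within a point of its end. Up to a reaction energy of -16.6 kcal/mol, their median, these steps make up the more downhill half, with saddle points at a median of 39%; the other half at 41%: in this class the bonds have come less far at the saddle points of the more downhill steps; this step is of the less downhill half. Three classes computed alike, in the order of their median reaction energies, each with that median and with the median of how far the bonds have come at its saddle points: 70 steps of the kind a diimide reduction of an alkyne: -89.3 kcal/mol, 15%; this step's own class, 57 steps: -16.6 kcal/mol, 40%; 385 steps of the kind an azide-tetrazole ring closure: +0.9 kcal/mol, 36%. Within 4 points of the median of this step's class: there lie eight of ten or more of its steps, and so much a next step of the class has to allow for; less far the more downhill that next step is. At the more reliable ωB97M-V/def2-TZVP the median reaction energy for the azide-tetrazole ring closure would be about -5 kcal/mol in place of +0.9 kcal/mol, so over half of the steps counted for it are downhill, not uphill.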